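How high is the barrier of this step, and how far does the number differ from one level of theory to another?

Take the step as drawn, `C[C:2]([O:6][CH2:9][C:5](c1cccnc1)=[CH2:8])=[S:1]>>C[C:2](=[O:6])[S:1][CH2:8][C:5](c1cccnc1)=[CH2:9]`. On the left, C2 carries a methyl group, a double bond to S1 and a single bond to O6. O6 is bonded to the methylene carbon C9, and C9 is attached to C5, which bears a pyridine ring and the terminal methylene carbon C8. On the right, S1 is bonded to C8, O6 is double-bonded to C2, and C9 is the terminal methylene carbon. So S1-C8 forms and O6-C9 breaks. C2-O6 rises to a double bond and S1-C2 drops to a single bond, while C9-C5 rises to a double bond and C5-C8 drops to a single bond.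

The step drawn here, read from left to right, is a concerted [3,3] rearrangement of an O-allylic thiono compound to the S-allylic thiolo compound.

The saddle point and the minima on both sides were optimised at B3LYP-D3(BJ)/def2-SVP in gas phase. At the saddle point, the reacting atoms S1, C2, O6, C9, C5 and C8 form a ring of six atoms, a chair.

How high does that saddle point stand, and what energy separates the two minima? Energies are given in electronic energy at B3LYP-D3(BJ)/def2-SVP in the gas phase, unless something else is named, and a barrier is counted from the reactant at its lowest located minimum. The step has a barrier of 28.9 kcal/mol in electronic energy above the reactant at its lowest located minimum at B3LYP-D3(BJ)/def2-SVP in the gas phase. Between its two ends lies a reaction energy in electronic energy between the reactant and the product, each at its lowest located minimum at B3LYP-D3(BJ)/def2-SVP in the gas phase that comes to -13.3 kcal/mol.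

What do other levels give on these same geometries? Each further level is a single point on them. Begin by taking the dispersion term out of the energy. That leaves a barrier of 31.1 kcal/mol in electronic energy above the reactant at its lowest located minimum at B3LYP/def2-SVP//B3LYP-D3(BJ)/def2-SVP in the gas phase. The two ends now stand at a reaction energy in electronic energy between the reactant and the product, each at its lowest located minimum at B3LYP/def2-SVP//B3LYP-D3(BJ)/def2-SVP in the gas phase that comes to -12.1 kcal/mol. At B3LYP-D3(BJ)/def2-SVP, in electronic energy, the D3(BJ) dispersion term lowers the barrier, counted from the reactant at its lowest located minimum, by 2.2 kcal/mol.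

Now keep the dispersion term and change the basis set. This single point has a barrier of 27.8 kcal/mol in electronic energy above the reactant at its lowest located minimum at B3LYP-D3(BJ)/6-31G(d)//B3LYP-D3(BJ)/def2-SVP in the gas phase. For the two ends it gives a reaction energy in electronic energy between the reactant and the product, each at its lowest located minimum at B3LYP-D3(BJ)/6-31G(d)//B3LYP-D3(BJ)/def2-SVP in the gas phase that comes to -12.9 kcal/mol. Set against B3LYP-D3(BJ)/def2-SVP, B3LYP-D3(BJ)/6-31G(d)//B3LYP-D3(BJ)/def2-SVP lowers the barrier, counted from the reactant at its lowest located minimum, by 1.1 kcal/mol, both in electronic energy in the gas phase.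

Two further levels remain, which share one basis set and have a functional each. The calculation arrives at a barrier of 32.7 kcal/mol in electronic energy above the reactant at its lowest located minimum at M06-2X/6-311+G(d,p)//B3LYP-D3(BJ)/def2-SVP in the gas phase. Its two ends give a reaction energy in electronic energy between the reactant and the product, each at its lowest located minimum at M06-2X/6-311+G(d,p)//B3LYP-D3(BJ)/def2-SVP in the gas phase that comes to -13.1 kcal/mol. Set against B3LYP-D3(BJ)/def2-SVP, M06-2X/6-311+G(d,p)//B3LYP-D3(BJ)/def2-SVP raises the barrier, counted from the reactant at its lowest located minimum, by 3.8 kcal/mol, both in electronic energy in the gas phase.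

The remaining level has a barrier of 32.1 kcal/mol in electronic energy above the reactant at its lowest located minimum at ωB97X-D/6-311+G(d,p)//B3LYP-D3(BJ)/def2-SVP in the gas phase. Its two ends give a reaction energy in electronic energy between the reactant and the product, each at its lowest located minimum at ωB97X-D/6-311+G(d,p)//B3LYP-D3(BJ)/def2-SVP in the gas phase that comes to -15.0 kcal/mol. Set against B3LYP-D3(BJ)/def2-SVP, ωB97X-D/6-311+G(d,p)//B3LYP-D3(BJ)/def2-SVP raises the barrier, counted from the reactant at its lowest located minimum, by 3.2 kcal/mol, both in electronic energy in the gas phase.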